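`COCc1ccc([C:3]#[N+:6][S-:2])cc1.Br[C:4]#[CH:1]`

Notes to self on this step. C3 carries the aryl ring with its methoxymethyl group and is joined to N6, which is joined to S2. N6 has the formal positive charge and S2 the formal negative one. On the other partner, C4 bears the bromine and C1 bears a hydrogen.

The reaction as drawn: `COCc1ccc([C:3]#[N+:6][S-:2])cc1.Br[C:4]#[CH:1]>>COCc1ccc(-[c:3]2[n:6][s:2][cH:1][c:4]2Br)cc1`.

The step drawn here, read from left to right, is a 1,3-dipolar cycloaddition of a nitrile sulfide to an alkyne.

C3-C4 and S2-C1 are the new bonds. The product has a five-membered ring with sulfur and nitrogen next to each other, and the aryl ring and the bromine stand on neighbouring carbons.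

What would one expect from these structures alone? The forecaster reasoned that the nitrogen-sulfur bond was weak and the sulfur end easily polarized. It expected the dipole to need little distortion and to make an easy climb from the separated molecules. The forecaster argued that one alkyne pi bond and the high-energy dipole would be traded for two new sigma bonds and an aromatic ring. It expected a strongly downhill step from that trade.

Now the energies. The level is ωB97M-V/def2-TZVP//B3LYP-D3(BJ)/def2-SVP in the gas phase and the energies are given in electronic energy, unless something else is named; a barrier is counted from the separated molecules.

The calculation places the saddle point at a barrier of 11.0 kcal/mol in electronic energy above the separated molecules at ωB97M-V/def2-TZVP//B3LYP-D3(BJ)/def2-SVP in the gas phase.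

The blind forecast of 11.0 kcal/mol for the barrier in electronic energy above the separated molecules at ωB97M-V/def2-TZVP//B3LYP-D3(BJ)/def2-SVP in the gas phase came out exactly right, which counts as a hit.

Next, the same saddle point in other kinds of energy. Zero-point energy comes in with a barrier of 11.3 kcal/mol in electronic energy with zero-point energy above the separated molecules at ωB97M-V/def2-TZVP//B3LYP-D3(BJ)/def2-SVP in the gas phase.

The enthalpy of activation is the heat content of the saddle point minus that of the separated molecules: electronic energy plus zero-point and thermal energy plus the pressure-volume term.

For this step the computed value is a barrier of 11.0 kcal/mol in enthalpy above the separated molecules at ωB97M-V/def2-TZVP//B3LYP-D3(BJ)/def2-SVP in the gas phase.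

Free energy brings a barrier of 21.4 kcal/mol in free energy (harmonic, 1 atm) above the separated molecules at ωB97M-V/def2-TZVP//B3LYP-D3(BJ)/def2-SVP in the gas phase.

Treating the low modes after Grimme gives a barrier of 22.7 kcal/mol in free energy (low modes after Grimme, 1 atm) above the separated molecules at ωB97M-V/def2-TZVP//B3LYP-D3(BJ)/def2-SVP in the gas phase.

The standard state comes last, with a barrier of 19.5 kcal/mol in free energy (harmonic, 1 M) above the separated molecules at ωB97M-V/def2-TZVP//B3LYP-D3(BJ)/def2-SVP in the gas phase.

With the low modes after Grimme, that standard state has a barrier of 20.8 kcal/mol in free energy (low modes after Grimme, 1 M) above the separated molecules at ωB97M-V/def2-TZVP//B3LYP-D3(BJ)/def2-SVP in the gas phase.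

Now where the step leads. The two sides show a -89.8 kcal/mol reaction energy in electronic energy between the separate, relaxed molecules of the two sides at ωB97M-V/def2-TZVP//B3LYP-D3(BJ)/def2-SVP in the gas phase.

The blind forecast of -70.0 kcal/mol for the reaction energy in electronic energy between the separate, relaxed molecules of the two sides at ωB97M-V/def2-TZVP//B3LYP-D3(BJ)/def2-SVP in the gas phase came out 19.8 kcal/mol too high.

The path has a -83.5 kcal/mol reaction energy in electronic energy between the minima at the two ends of the path at ωB97M-V/def2-TZVP//B3LYP-D3(BJ)/def2-SVP in the gas phase.

The geometry level has a -75.0 kcal/mol reaction energy in electronic energy between the minima at the two ends of the path at B3LYP-D3(BJ)/def2-SVP in the gas phase.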